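Question: how does the formyl group of `C=[C:5]([CH:9]=O)/[C:3](C)=[N:8]\N` travel from carbon to nitrogen to give `C=C=C(C)N(N)C=O`, in what sequence do the bonds change, and how high is the climb?

Start with what the drawn structures show. C5 carries a terminal methylene group through a double bond, the formyl carbon C9, and C3. C3 bears a methyl group and is doubly bonded to N8, and N8 carries an amino group. In the product the formyl group sits on N8, which keeps its amino group, and C5 has become the middle carbon of an allene. Written with labels, the step is `C=[C:5]([CH:9]=O)/[C:3](C)=[N:8]\N>>C=[C:5]=[C:3](C)[N:8](N)[CH:9]=O`. C9-N8 forms. C5-C9 breaks. C3-C5 rises to a double bond, and C3-N8 drops to a single bond. The reacting atoms C5, C3, N8 and C9 make up a ring of four atoms at the transition state.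

What would one expect from these structures alone? The forecaster reasoned that the lone pair on N8 could add to the formyl carbon while the old bond to C5 departs, and it reasoned that the carbonyl group would take up and then release electron density on the way. The forecaster thought the amino neighbour should make N8 a good nucleophile. It therefore expected the new bond to nitrogen to develop ahead of the scission at C5. The forecaster argued that the small ring and the twisting of the formyl group out of conjugation would keep the barrier high. The forecaster judged the allene to be poorly stabilised, so the transition state should lie midway. It expected no intermediate, only one continuous passage.

Now follow the path from the reactant end. Two conventions are needed beforehand: the level is B3LYP-D3(BJ)/def2-SVP in the gas phase and the energies are given in electronic energy, unless something else is named; a barrier is counted from the minimum at the reactant end of the path. Likewise, the bond orders are of Wiberg's kind, in the IAO basis and the charges are IAO charges.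

The place to look at is the formyl carbon between its two partners, in the middle of the path: at 50% of the stretch of the path in which the bonds change the electronic energy at B3LYP-D3(BJ)/def2-SVP in the gas phase is 73.0 kcal/mol above the minimum at the reactant end of the path, with C9-N8 at 2.10 Å (bond order 0.27), C5-C9 at 2.21 Å (0.29). As to the summit itself, the transition state comes at 51% of the stretch of the path in which the bonds change. On its position: the blind forecast that the transition state would be central holds: judged by how far the bond changes have come, the transition state is central.

Which of the two bonds to C9 has come further there? In the calculation, C5-C9 is further along than C9-N8 at the transition state. The midpoints of the two changes can be located separately: C5-C9 reaches half of its change at 38% of the stretch of the path in which the bonds change, whereas C9-N8 reaches half of its change at 69% of that stretch. Concerning the sequence, the blind forecast that C9-N8 would change before C5-C9 along the path does not hold: along the path C5-C9 changes before C9-N8.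

Next, look at the product end, where C9 has settled on nitrogen: at 98% of the stretch of the path in which the bonds change the electronic energy at B3LYP-D3(BJ)/def2-SVP in the gas phase is 35.0 kcal/mol above the minimum at the reactant end of the path, with C9-N8 at 1.44 Å (bond order 1.03), C5-C9 at 2.78 Å (0.02). The blind forecast that the path would run in one stage holds: the path has a single stage.

What remains is the height of the climb. The path passes over a 73.1 kcal/mol barrier in electronic energy above the minimum at the reactant end of the path at B3LYP-D3(BJ)/def2-SVP in the gas phase. A single-point energy on the same geometries yields a 75.3 kcal/mol barrier in electronic energy above the minimum at the reactant end of the path at ωB97M-V/def2-TZVP//B3LYP-D3(BJ)/def2-SVP in the gas phase. For the height, the blind forecast of 39.0 kcal/mol for the barrier in electronic energy above the minimum at the reactant end of the path at B3LYP-D3(BJ)/def2-SVP in the gas phase lies 34.1 kcal/mol under the calculated value.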